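The forecaster thought of separated charges on seeing these structures. The reaction as drawn is `C1(C)(C)[C@@H]([NH2+:2][C@:7]([O-:10])(OC(C)(C)C)Oc2ccccc2)c2c(OC1)c(OC)ccc2.c1c[c:8]([nH:4]cc1)=[O:6]>>CC1(COc2c(cccc2[C@@H]1[NH:2][C@@:7]([OH:10])(Oc1ccccc1)OC(C)(C)C)OC)C.[c:8]1([n:4]cccc1)[OH:6]`, with the substrate and the pyridone on the left. The step is a proton relay by way of 2-pyridone that turns a zwitterionic tetrahedral adduct into the neutral form.

What must change? In the substrate N2 carries a positive charge and O10 a negative one. Four bonds to hydrogen are at stake: N2-H2 and N4-H4 break, while O10-H4 and H2-O6 form. H4 leaves the pyridone for the substrate, and H2 goes the other way.

How high should the barrier be? The forecaster reasoned that nothing would screen the two charges. It judged the substrate to be very high in energy. It thought the phenoxy and tert-butoxy groups on C7 would tame O10 only modestly. Neutralising both centres should be strongly downhill. The forecaster expected the reactant well to be shallow. It reasoned that the pyridone would pre-organise the system and stretch both transferring bonds. The forecaster concluded that the two transfers would occur in one event. The forecaster inferred a figure for the barrier from these thoughts.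

Where should H4 stand at the saddle point? The forecaster reasoned that O10 would be the strongest base present. It thought N4-H4 quite acidic because the anion left behind is delocalised. H4 should therefore run ahead of H2. H2 should come afterwards, since O6 would become basic only once the pyridone has lost H4. At the transition state H4 should sit slightly past the midpoint, closer to O10 than to N4. The forecaster expected N4-H4 to be strongly stretched. It guessed a length for O10-H4 as well.

Now the energies: gas-phase free energy (298 K, 1 atm, low modes treated after Grimme) is meant, counted from the minimum on the reactant side, except where stated; at the start of the path the molecules form one complex. Both energies and geometries are those of OrbMol v2, a neural network potential.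

How high is the step? The computation finds a 4.0 kcal/mol barrier. The blind forecast of 3.0 kcal/mol for the barrier lies 1.0 kcal/mol under the calculated value. A single starting conformer stands behind the barrier.

What of H2? The reactant has N2-H2 at 1.04 Å at the path's start, and the saddle point has N2-H2 at 1.13 Å at the transition state. On the pyridone side, the saddle point shows H2-O6 of length 1.43 Å at the saddle, and the product shows H2-O6 of length 0.99 Å at the path's end.

One more measure comes in here: GFN2-xTB yielded the Wiberg bond orders. For the two bonds of H2, the saddle point carries a bond order of 0.64 for N2-H2 at the transition state and a bond order of 0.24 for H2-O6.

And the heavy atoms around the two protons? The carbon-oxygen bonds C7-O10 and O6-C8 show a bond order of 1.10 for C7-O10 and a bond order of 1.34 for O6-C8.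

What of H4? Its two bonds at the transition state have a bond order of 0.59 for O10-H4 and a bond order of 0.27 for N4-H4.

Which lengths belong to the new bond on O10? The product has O10-H4 measuring 0.99 Å at the product end of the path, and the saddle point has an O10-H4 length of 1.09 Å at the saddle. The guess of 1.17 Å for O10-H4 is 0.08 Å longer than the calculated value.

The last question concerns the bond on the pyridone nitrogen. The reactant has N4-H4 of length 1.05 Å at the path's start, and the saddle point has an N4-H4 separation of 1.44 Å at the transition state. The guess of 1.30 Å for N4-H4 is 0.14 Å shorter than the calculated value. The potential aims to copy ωB97M-V in def2-TZVPD. The energy of the saddle point was lowered by three tenths of a kcal/mol, a shift fitted to DFT on like steps.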